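Student: How can I get a figure for this barrier before the reaction itself is computed?

Tutor: Begin with the drawings. The two starting molecules are `N[C:5](O)=[CH2:6]` and `C[C:3](=O)[NH2:4]`, and the product is `C[C:3](=O)[C@@:5](N)(O)[CH2:6][NH2:4]`. In the second molecule C3 is the carbonyl carbon; it carries a methyl group and the nitrogen N4. In the product that carbon is joined to C5, and N4 sits on C6. Read bond by bond: C3-C5 forms, N4-C6 forms, and C3-N4 breaks. C5-C6, drawn double in the reactant, drops to a single bond. The four reacting atoms C3, N4, C6 and C5 make up a ring of four atoms at the transition state. Which other reactions change the same bonds?

The members of the class share this much: C3-C5 and N4-C6 form, C3-N4 breaks, and C5-C6 changes its bond order, from two reactant molecules, in the RGD1 data set, computed anew at B3LYP-D3(BJ)/def2-SVP. Nothing else is shared by rule. The numbers of the class are counted over 47 of the reactions of this class from the RGD1 data set that we have computed anew, each with a path of our own that joins its two ends.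

The method is plain: take the median barrier of the other members as the figure for the one you have in hand. How close does such a figure come to the calculated barriers? To speak of energies we need a convention: the level is ωB97M-V/def2-TZVP//B3LYP-D3(BJ)/def2-SVP in the gas phase and the energies are given in electronic energy, unless something else is named; a barrier is counted from the complex of the two partners. Tested on the class itself, the procedure has a mean absolute error of 7.3 kcal/mol for the card's own estimate of the barrier in electronic energy (the median of the other members), each member left out in turn. As a count, for 15% of the members the left-out estimate lies within two kcal/mol of the calculated barrier. Keep both figures beside the estimate when you use it.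

Now the anchor. The calculations on the class give a median barrier of the class of 56.5 kcal/mol in electronic energy above the complex of the two partners. The same set has a median reaction energy of the class of -6.9 kcal/mol in electronic energy.

What does this say for our pair of molecules? Here the class card's estimate of 56.4 kcal/mol for the barrier in electronic energy above the complex of the two partners at ωB97M-V/def2-TZVP//B3LYP-D3(BJ)/def2-SVP in the gas phase, made without this reaction, came out 19.6 kcal/mol too low.

The reaction's own saddle point was then located, and it stands at a barrier of 76.0 kcal/mol in electronic energy above the complex of the two partners at ωB97M-V/def2-TZVP//B3LYP-D3(BJ)/def2-SVP in the gas phase. Across the whole path the calculation finds a reaction energy of 7.8 kcal/mol in electronic energy between the minima at the two ends of the path at ωB97M-V/def2-TZVP//B3LYP-D3(BJ)/def2-SVP in the gas phase.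

Student: Can the same card tell me the geometry of the saddle point?

Tutor: It can be asked in the same way, bond by bond. For the class the card holds a median C3-C5 length of 1.78 Å at the transition states of the class and a median C3-N4 length of 1.54 Å. For the second new bond it holds a 90th-percentile N4-C6 length of 2.13 Å. The optimised saddle point of our reaction has 1.89 Å for C3-C5 and 2.02 Å for N4-C6 and 1.54 Å for C3-N4 at the transition state. How do the card's estimates stand against these three lengths? For the carbon-carbon bond, the class card's estimate of 1.78 Å for C3-C5 at the transition state, made without this reaction, came out 0.11 Å too short. For the new bond to nitrogen, the class card's estimate of 2.02 Å for N4-C6 at the transition state, made without this reaction, came out exactly right. For the bond that is given up, the class card's estimate of 1.54 Å for C3-N4 at the transition state, made without this reaction, came out exactly right.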